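I begin with what the forecaster could see. It had the drawn structures, the bonds that change and what was asked. It had no number of the calculation. I take the same view and read the structures myself.

The reactants are `[H]/[N:9]=[CH:4]/OC` and `C[CH2:3][CH:1](C)[NH2:8]`. The products are `[H]/[N:8]=[CH:1]/C` and `CO[CH:4]([NH2:9])[CH2:3]C`. In the amine, C1 carries N8, a methyl group and C3. C3 belongs to an ethyl group. H8 sits on N8. In the other reactant, C4 carries a methoxy group and is doubly bonded to N9. Two bonds form and two bonds break. C3-C4 forms. H8-N9 forms. C1-C3 breaks. N8-H8 breaks. I count the reacting atoms: C1, C3, C4, N9, H8, N8. They make a ring of six atoms at the transition state.

Now the forecast. The forecaster reasoned that cutting an unactivated carbon-carbon single bond and handing over a saturated alkyl carbon would be costly in itself. It thought that the migrating carbon would have to bridge two carbons with poor overlap, and that it would have nothing attached to stabilise it. The forecaster argued that the methoxy group on C4 should make that carbon a poorer target, which would push the barrier up again. It therefore expected a very high barrier.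

On geometry, the forecaster assumed that partial bonds to a migrating alkyl carbon would be long, and it guessed C3-C4 accordingly. The forecaster pictured the hydrogen transfer between the nitrogens as the easy part. It reasoned that C3 would turn carbanion-like and that C1 with N8 would turn iminium-like, so the hydrogen on N8 should become acidic. It thought that N9 would be basic enough to pull on H8. The forecaster expected H8 to be partly transferred, with N8-H8 stretched. The forecaster judged that both events would stand about in the middle and that the two sides would be close in energy, so it expected a central transition state.

Bond orders (Wiberg, IAO basis) and IAO charges are ours, at B3LYP-D3(BJ)/def2-SVP on the geometries of the RGD1 data set. The saddle point and the energies are that set's own: electronic energies at B3LYP-D3/TZVP in the gas phase, each side as the set optimised it, each molecule on its own. The set assigned the saddle point to this reaction with a trained classifier, and it reports no path followed from it at a DFT level.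

I take the carbon transfer as my opening question. The optimised saddle point has C3-C4 measuring 2.59 Å at the transition state. For that distance, the forecast of 2.20 Å for C3-C4 is 0.39 Å shorter than the calculated value. The bond on the other side of C3 comes next, and I find C1-C3 measuring 2.46 Å. The bond orders here are a bond order of 0.29 for C3-C4 and a bond order of 0.31 for C1-C3.

Now the hydrogen. The geometry shows N8-H8 measuring 1.38 Å. The forecast of 1.25 Å for N8-H8 is 0.13 Å shorter than the calculated value and counts as a hit. Toward the other nitrogen, the same picture has H8-N9 measuring 1.19 Å. I set the two forming bonds side by side: the bond order of C3-C4 at the transition state, 0.29, is smaller than that of H8-N9, 0.53.

How far has each bond come? I go through them one at a time. C3-C4 stands at 30% of its change in bond order at the transition state, and C1-C3 stands at 69% of its change in bond order. For the two bonds to hydrogen: H8-N9 stands at 58% of its change in bond order, and N8-H8 stands at 61% of its change in bond order. I note one fact about the carbon pair: at the transition state, C1-C3 is further along than C3-C4. Over all four, the four forming and breaking bonds have made 54% of their change in bond order on average at the transition state. The calculation also yields a synchronicity of 0.85 at the transition state. As to where the saddle point stands between the two sides: the blind forecast that the transition state would be central holds: the transition state is central.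

The energies remain. The two sides differ by a reaction energy of 4.0 kcal/mol. For the back reaction, the data set has a reverse barrier above the separate products that comes to 72.3 kcal/mol. In the forward direction I arrive at a barrier above the separate reactants that comes to 76.3 kcal/mol. On this height, the blind forecast of 78.0 kcal/mol for the barrier lies 1.7 kcal/mol over the calculated value and counts as a hit. A second calculation, at the more reliable ωB97M-V/def2-TZVP//B3LYP-D3(BJ)/def2-SVP and with each molecule at its lowest located minimum, gives this step a forward barrier of 88.2 kcal/mol.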